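Bonds to account for in `[H]/N=[C:5](/C)[C:9](C)(C)/[N:3]=[CH:7]/C>>[H]/N=[C:5](C)\[N+:3](=[CH:7]/C)[C-:9](C)C`: C5-N3 has to be made and C9-C5 has to be broken. The class of this step gathers steps that start from one molecule, drawn from two public data sets and recomputed alike, in each of which, as here, a carbon-nitrogen bond forms and a carbon-carbon bond breaks. The class takes in which changing bonds share an atom and leaves out all else in a structure; in size the members go up to 10 non-hydrogen atoms.

The reactant `[H]/N=[C:5](/C)[C:9](C)(C)/[N:3]=[CH:7]/C` is an open chain with two carbon-nitrogen double bonds. C5 is the carbon of an imine whose nitrogen carries a hydrogen, and it bears a methyl group. Its remaining bond goes to C9, a carbon that also holds two methyl groups and N3. N3 is the nitrogen of the other imine, double-bonded to C7, which bears one hydrogen and a methyl group. The step takes C5, with its methyl group and its imine nitrogen, off C9 and puts it on N3: C9-C5 breaks and C5-N3 forms. At the saddle point C5, N3 and C9 make a three-membered ring, with C7 outside it. New in the product `[H]/N=[C:5](C)\[N+:3](=[CH:7]/C)[C-:9](C)C`: N3 now carries three carbons, C5, C7 and C9, and a formal positive charge, while C9, left with N3 and its two methyl groups, carries a formal negative charge. Reactant and product are isomers.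

Gas phase, electronic energies, barriers from the minimum at the reactant end of the path; the geometries come from B3LYP-D3(BJ)/def2-SVP. This step's barrier reads 58.8 kcal/mol at B3LYP-D3(BJ)/def2-SVP and 67.3 kcal/mol at ωB97M-V/def2-TZVP, a move by +8.5 kcal/mol. Its class, 297 steps computed alike, has a median of -1.9 kcal/mol for that change, with eight of ten from -5.2 kcal/mol to +5.7 kcal/mol: this step lies over the upper end of that span. Here the allowance outweighs the class's median move, -1.9 kcal/mol; for a next step of this class computed alike, add the class's median to its barrier at B3LYP-D3(BJ)/def2-SVP and allow 7.6 kcal/mol either way for the barrier at ωB97M-V/def2-TZVP: the sum lay that near in eight of ten or more of the steps counted. With nothing added this step's barriers at B3LYP-D3(BJ)/def2-SVP and at ωB97M-V/def2-TZVP lie 8.5 kcal/mol apart; adding the median gives 56.9 kcal/mol and leaves 10.4 kcal/mol: outside the allowance; on this step the median added makes the miss larger, not smaller. This step is itself among the 297 steps counted.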